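Notes on one swapped group. The first partner is `C/[N+:1]([CH2-:4])=[CH:7]\[C:5](C)=O`: an acetyl group sits on C7, a methyl group on N1, and C4 is a bare methylene end carrying the formal minus charge, with the formal plus on N1. The second partner is an alkyne, in one member `COB(OC)[C:8]#[CH:9]`, with the dimethoxyboryl group on C8, in the other `FC(F)(F)[C:8]#[CH:9]`, with the trifluoromethyl group on that same carbon. C9 holds a hydrogen in both. The whole reaction for the boryl case, as drawn: `C/[N+:1]([CH2-:4])=[CH:7]\[C:5](C)=O.COB(OC)[C:8]#[CH:9]>>COB(OC)[C:8]1=[CH:9][CH2:4][N:1](C)[C@@H:7]1[C:5](C)=O`. The product `COB(OC)[C:8]1=[CH:9][CH2:4][N:1](C)[C@@H:7]1[C:5](C)=O` has a five-membered ring with one nitrogen in it. C7-C8 forms and C4-C9 forms, and C8-C9 is drawn triple in the alkyne and double in the product. So the varied group stands directly on an atom that gains a bond, and the acetyl group on C7 is its neighbour across the new bond C7-C8.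

The forecaster reasoned that the trifluoromethyl group would pull hard on the triple bond and leave C9 well matched to C4. It reasoned that the boryl group would activate the alkyne through the empty orbital on boron, but that the two methoxy groups would blunt much of that pull. The forecaster expected the boryl group to sit close to C7 as C7-C8 closes, at some cost to the transition state. The forecaster concluded that the trifluoromethyl member would have the lower barrier, and it guessed a size for the gap between them.

The level here is ωB97M-V/def2-TZVP//B3LYP-D3(BJ)/def2-SVP in the gas phase and the kind of energy electronic energy, save where another is named; a barrier is measured from the separated molecules. On where the two barriers lie, the blind forecast that the trifluoromethyl member would have the lower barrier does not hold: the barrier in electronic energy above the separated molecules at ωB97M-V/def2-TZVP//B3LYP-D3(BJ)/def2-SVP in the gas phase for the trifluoromethyl member, -0.8 kcal/mol, is higher than that for the dimethoxyboryl member, -2.1 kcal/mol. The blind forecast of 2.0 kcal/mol for the gap by which the trifluoromethyl member would lie below the other, both barriers taken in electronic energy above the separated molecules at ωB97M-V/def2-TZVP//B3LYP-D3(BJ)/def2-SVP in the gas phase, came out 3.3 kcal/mol too large. In the calculation, the barrier in electronic energy above the separated molecules at ωB97M-V/def2-TZVP//B3LYP-D3(BJ)/def2-SVP in the gas phase of the dimethoxyboryl member lies 1.3 kcal/mol below that of the trifluoromethyl member.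

Now to the two saddle points. By bond order is meant the Wiberg bond order in the IAO basis, by charge the IAO charge, at B3LYP-D3(BJ)/def2-SVP. On position along the path, the transition state is early in both members. C8 carries the varied group, and at that atom the charge on C8 at the transition state of the trifluoromethyl member, -0.13 e, is more positive than that at the transition state of the dimethoxyboryl member, -0.16 e. Then C9, the other alkyne carbon: the charge on C9 at the transition state of the dimethoxyboryl member, -0.22 e, is more negative than that at the transition state of the trifluoromethyl member, -0.19 e. Its partner in the new bond is C4, where the charge on C4 at the transition state of the trifluoromethyl member, -0.23 e, is more negative than that at the transition state of the dimethoxyboryl member, -0.20 e. The two members are about the same in the mean share of their change in bond order that the two forming bonds have made and the charge on C7, all at the transition state. On how evenly C7-C8 and C4-C9 change, the synchronicity at the transition state of the trifluoromethyl member, 0.86, is larger than that at the transition state of the dimethoxyboryl member, 0.61.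

The step ends at the ring, and there the reaction energy in electronic energy between the separate, relaxed molecules of the two sides at ωB97M-V/def2-TZVP//B3LYP-D3(BJ)/def2-SVP in the gas phase for the dimethoxyboryl member, -69.8 kcal/mol, is higher than that for the trifluoromethyl member, -81.9 kcal/mol. Last, a second pair of barriers: the barrier in electronic energy above the separated molecules at B3LYP-D3(BJ)/def2-SVP in the gas phase for the trifluoromethyl member, -4.5 kcal/mol, is higher than that for the dimethoxyboryl member, -7.4 kcal/mol.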